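`[CH2:8]=[NH+:1][CH2-:6].C[C:9](C1CCCC1)=[CH2:7]`

What does swapping the cyclopentyl group on C9 for a phenoxy group do to the barrier of this ring closure?

Let us begin with what the drawing shows. Here is the cyclopentyl member as a reaction: `[CH2:8]=[NH+:1][CH2-:6].C[C:9](C1CCCC1)=[CH2:7]>>C[C@:9]1(C2CCCC2)[CH2:6][NH:1][CH2:8][CH2:7]1`. The three-atom partner `[CH2:8]=[NH+:1][CH2-:6]` has C6 and C8 at its ends and N1 in the middle. The alkene `C[C:9](C1CCCC1)=[CH2:7]` has C7 as its methylene end, and C9 carries a methyl group and the cyclopentyl ring. In the phenoxy member the alkene is `C[C:9](Oc1ccccc1)=[CH2:7]`: the methyl group still sits on C9, and the ring is replaced by a phenoxy group attached through its oxygen. The change stands directly on C9, an atom that gains a bond. Two bonds form, C6-C9 and C8-C7, and they close a five-membered ring that holds N1.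

The forecaster reasoned that the phenoxy oxygen would polarize the alkene. C9 would then take on partial positive character and C7 would become electron-rich, and that sense should suit the carbanion end C6 arriving at C9. The cyclopentyl group was expected to leave the alkene nearly unpolarized. The forecaster argued that the cyclopentyl ring would stand in the way of C6 at C9, while the phenoxy group would present only an oxygen there. The forecaster concluded that the phenoxy member would have the lower barrier, and it guessed a size for the gap as well.

A word on the energies comes in here: unless something else is named, an energy here is an electronic energy at ωB97M-V/def2-TZVP on geometries from B3LYP-D3(BJ)/def2-SVP in the gas phase and a barrier is counted from the separated molecules. The blind forecast that the phenoxy member would have the lower barrier does not hold: the barrier in electronic energy above the separated molecules at ωB97M-V/def2-TZVP//B3LYP-D3(BJ)/def2-SVP in the gas phase for the cyclopentyl member, 2.3 kcal/mol, is lower than that for the phenoxy member, 3.7 kcal/mol. On the width of the gap, the blind forecast of 2.5 kcal/mol for the gap by which the phenoxy member would lie below the other, both barriers taken in electronic energy above the separated molecules at ωB97M-V/def2-TZVP//B3LYP-D3(BJ)/def2-SVP in the gas phase, came out 3.9 kcal/mol too large. Counted across the pair, the barrier in electronic energy above the separated molecules at ωB97M-V/def2-TZVP//B3LYP-D3(BJ)/def2-SVP in the gas phase of the cyclopentyl member lies 1.4 kcal/mol below that of the phenoxy member.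

What do the two saddle points look like? One convention comes in here: charges are IAO charges and bond orders are Wiberg bond orders in the IAO basis, at B3LYP-D3(BJ)/def2-SVP. The bond to take up now is C6-C9, at the atom that carries the change. C6-C9 at the transition state of the phenoxy member, 2.41 Å, is shorter than that bond at the transition state of the cyclopentyl member, 2.48 Å. Its partner is C8-C7, at the methylene end of the alkene, and there C8-C7 at the transition state of the cyclopentyl member, 2.49 Å, is shorter than that bond at the transition state of the phenoxy member, 2.53 Å. Inside the phenoxy member, C6-C9 at the transition state of the phenoxy member, 2.41 Å, is shorter than C8-C7, 2.53 Å. Inside the cyclopentyl member, C8-C7 at the transition state of the cyclopentyl member, 2.49 Å, and C6-C9, 2.48 Å, are about the same. For the progress of the bonds, at the transition state of the phenoxy member, C6-C9 and C8-C7 are about equally far along, and C8-C7 and C6-C9 are about equally far along at the transition state of the cyclopentyl member. As for the place on the path, the transition state is early in both members.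

Now the atoms of the alkene and the ylide. At the carbon that carries the change, the charge on C9 at the transition state of the cyclopentyl member, 0.00 e, is more negative than that at the transition state of the phenoxy member, 0.17 e. At its methylene neighbour, the charge on C7 at the transition state of the phenoxy member, -0.36 e, is more negative than that at the transition state of the cyclopentyl member, -0.33 e. At the ylide end that meets that neighbour, the charge on C8 at the transition state of the phenoxy member, -0.29 e, and that at the transition state of the cyclopentyl member, -0.29 e, are about the same.

Where the step ends, the reaction energy in electronic energy between the separate, relaxed molecules of the two sides at ωB97M-V/def2-TZVP//B3LYP-D3(BJ)/def2-SVP in the gas phase for the phenoxy member, -70.1 kcal/mol, and that for the cyclopentyl member, -71.0 kcal/mol, are about the same.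

And does the C6-C9 distance at the transition state go along with the barrier here?

In this pair the lower barrier in electronic energy above the separated molecules at ωB97M-V/def2-TZVP//B3LYP-D3(BJ)/def2-SVP in the gas phase goes with the longer C6-C9 distance at the transition state.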